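The question is what barrier this step has in each of two kinds of calculation, whether the step goes with its class, and what to allow for on a next step of that class.

In `CO[B:9](OC)[CH2:8]/[CH:7]=[CH:2]/Cl`, B9 bears two methoxy groups and is bonded to the methylene carbon C8. C8 is joined to C7, C7 is double-bonded to C2, and C2 bears a hydrogen and a chlorine, with C8 and the chlorine trans on the double bond. In `FC(F)C[CH:1]=[O:6]`, the aldehyde carbon C1 bears a hydrogen, the doubly bonded oxygen O6 and a methylene group that carries a difluoromethyl end. The step as drawn is `CO[B:9](OC)[CH2:8]/[CH:7]=[CH:2]/Cl.FC(F)C[CH:1]=[O:6]>>CO[B:9](OC)[O:6][C@@H:1](CC(F)F)[C@H:2](Cl)[CH:7]=[CH2:8]`. As drawn, from left to right, this step is an allylboration of an aldehyde.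

Six atoms react: C1 and O6 of the aldehyde, and C2, C7, C8 and B9 of the boron compound. The bond C2-C1 forms between the chlorine-bearing alkene carbon and the aldehyde carbon. The bond B9-O6 forms between the boron and the aldehyde oxygen. The bond C8-B9 breaks, which takes the boron off the carbon chain. C7-C8 rises to a double bond, while C2-C7 drops to a single bond and O6-C1 drops to a single bond. At the saddle point the reacting atoms form a ring of six atoms, in a boat shape. The product `[CH2:8]=[CH:7][C@@H:2](Cl)[C@H:1](CC(F)F)[O:6][B:9](OC)OC` has a terminal vinyl group on C2, which keeps its chlorine and now also bears C1. Its boron holds O6 beside the two methoxy groups, and C1 and C2 are stereocentres as drawn.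

On geometries from B3LYP-D3(BJ)/def2-SVP throughout: electronic energies in the gas phase, with barriers from the separated molecules. This step's barrier reads 6.7 kcal/mol at B3LYP-D3(BJ)/def2-SVP and 13.3 kcal/mol at B3LYP-D3(BJ)/def2-TZVP, a move by +6.6 kcal/mol. The class's own record, 70 steps computed alike: a median move of +6.8 kcal/mol, eight of ten from +5.6 kcal/mol to +8.1 kcal/mol: this step lies inside that span. What to allow for on a next step of this class computed alike: 1.3 kcal/mol around the barrier at B3LYP-D3(BJ)/def2-SVP with the class's median added, as in eight of ten or more of these steps. For this step the sum is 13.5 kcal/mol and the barrier at B3LYP-D3(BJ)/def2-TZVP 13.3 kcal/mol: 0.2 kcal/mol apart, within the allowance; without the median added the miss is 6.6 kcal/mol; this step is one of the 70 steps counted.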